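`[CH3:9][OH:1].CC(C)C[C:2](C(F)(F)F)=[O:8]>>[CH2:9]=[O:1].CC(C)C[C@@H:2](C(F)(F)F)[OH:8]`

`[CH3:9][OH:1].FC(F)[C:2](C(F)(F)F)=[O:8]>>[CH2:9]=[O:1].FC(F)[C@@H:2](C(F)(F)F)[OH:8]`

Read from left to right, both reactions drawn here are of one class: each is an uncatalysed transfer of two hydrogens from an alcohol to a carbonyl group.

The isobutyl member and the difluoromethyl member share one alcohol, methanol, in which C9 bears H9 and O1 bears H1. In each reaction this alcohol meets a ketone whose carbonyl group joins C2 to O8 and whose C2 also bears a trifluoromethyl group. The bond changes are common to both reactions: two bonds form, H9-C2 and H1-O8, and two break, H9-C9 and O1-H1. H9 passes from C9 to C2, and H1 passes from O1 to O8. C9-O1 rises to a double bond, and C2-O8 drops to a single bond. The one group that is changed is the remaining substituent on C2. In the isobutyl member it is a branched chain of four carbons, attached through its methylene carbon; in the difluoromethyl member it is a single carbon bearing two fluorines and one hydrogen. In both members this group stands directly on C2, a reacting atom that gains a bond to the former H9. One product of each reaction is formaldehyde, made up of C9 and O1 with two hydrogens on C9. The other is a secondary alcohol in which C2 bears the former H9, the hydroxyl group of O8 and the former H1, the trifluoromethyl group and the changed group.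

At 1.0 kcal/mol or less a gap counts as too close to call; both kinds of energy rest on the geometries computed at B3LYP-D3(BJ)/def2-SVP, and the harmonic frequencies are computed there too; the barriers are told at B3LYP-D3(BJ)/def2-SVP, in the gas phase, all of them; the zero of both barriers is the separated molecules; to get the zero-point-corrected energy, the harmonic vibrations' zero-point energy is added to the electronic energy.

In electronic energy the calculation gives 19.9 kcal/mol for the isobutyl member and 13.4 kcal/mol for the difluoromethyl member; the gap is 6.5 kcal/mol, and the lower barrier is the difluoromethyl member's.

In the zero-point-corrected energy one finds a barrier of 17.5 kcal/mol for the isobutyl member and of 10.9 kcal/mol for the difluoromethyl member; between the two lies a gap of 6.6 kcal/mol, the difluoromethyl member being the lower.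

Going from electronic energy to the zero-point-corrected energy, the barrier of the isobutyl member moves by -2.4 kcal/mol, that of the difluoromethyl member by -2.5 kcal/mol; taken as the difluoromethyl member's barrier less the isobutyl member's, the gap is -6.5 kcal/mol in electronic energy and -6.6 kcal/mol in the zero-point-corrected energy, a move of 0.1 kcal/mol.

Over 250 counted pairs, made of 226 reactions of this class, the same change of the kind of energy moves a barrier by 2.5 kcal/mol in the median and a pair's gap by 0.2 kcal/mol, sizes without sign; eight of ten gaps move by 0.3 kcal/mol or less; among the 136 pairs with a called gap in electronic energy the order is the same in the zero-point-corrected energy for 118, the other way round for none and too close to call for 18; this pair is one of those counted.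

When a further pair of the class is taken up, what the gap is in electronic energy serves as the estimate in the zero-point-corrected energy, and 0.3 kcal/mol is what eight of ten keep within; a barrier by itself moves by 2.5 kcal/mol in the median, at least twice as far as a gap (0.2 kcal/mol); what is counted is how the change of the kind of energy carries through a pair, not the error of the harmonic treatment.

For this pair the gap's move is 0.1 kcal/mol: within the 0.3 kcal/mol of eight in ten; the order of the two holds, with the difluoromethyl member the lower in electronic energy as in the zero-point-corrected energy.

How often such an estimate holds was counted on some computed cases of the class; for further cases it may hold less often.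

With the geometries unchanged, a better level, ωB97M-V/def2-TZVP, gives electronic barriers of 29.7 kcal/mol for the isobutyl member and 23.5 kcal/mol for the difluoromethyl member.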